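`C=[C:3]([C:9](C)=O)/[C:8](C)=[CH:5]\C`

The ring of reacting atoms at the saddle point holds four atoms, C3, C8, C5 and C9, in the step `C=[C:3]([C:9](C)=O)/[C:8](C)=[CH:5]\C>>C=[C:3]=[C:8](C)[C@H:5](C)[C:9](C)=O`. The class of this step gathers steps that start from one molecule, drawn from two public data sets and recomputed at one level, in each of which, as here, a carbon-carbon bond forms, a carbon-carbon bond breaks, a carbon-carbon single bond becomes a double bond and a carbon-carbon double bond becomes a single bond. In the steps of one class the same bonds change and the same ones share an atom; the members have at most 10 non-hydrogen atoms. The reactant `C=[C:3]([C:9](C)=O)/[C:8](C)=[CH:5]\C` is a conjugated diene whose four chain carbons are a methylene end, C3, C8 and C5. C3 carries no hydrogen: besides its double bond to the methylene end and its single bond to C8, it bears an acetyl group through C9, the carbonyl carbon, which also holds a methyl group. C8 bears a methyl group and is double-bonded to C5, which bears one hydrogen and a methyl group. C3 and C5 are both bonded to C8, so the atom that C9 joins stands two bonds from the atom that it leaves. C9-C3 breaks and C9-C5 forms. C3-C8 rises to a double bond and C8-C5 drops to a single bond. The product `C=[C:3]=[C:8](C)[C@H:5](C)[C:9](C)=O` is an allene in which C3 bears two double bonds, one to the methylene end and one to C8. C5 is now a stereocentre, drawn with one configuration, and the acetyl group is its new substituent beside its hydrogen, its methyl group and C8. B3LYP-D3(BJ)/def2-SVP for energies, geometries and harmonic frequencies alike, an ideal gas at 298.15 K and 1 atm; in this class one molecule passes through the saddle point, and barriers count from the minimum at the reactant end of the path. Zero-point energy, thermal enthalpy and entropy all change on the way up; the first two changes, and minus the temperature times the third, make the electronic barrier a free energy of activation. This step's barrier goes from 73.2 kcal/mol in electronic energy to 72.4 kcal/mol in free energy: by -0.8 kcal/mol. 812 steps of the class are counted: their median correction is -2.1 kcal/mol, and four of five run from -3.8 kcal/mol to -0.1 kcal/mol; this step's correction lies inside that range. With only the electronic barrier of a further step in hand: take off 2.1 kcal/mol, keep 2.0 kcal/mol as margin; at least four of five counted steps lay inside. What the median correction gives here, 71.1 kcal/mol, misses the computed 72.4 kcal/mol by 1.3 kcal/mol: inside the margin.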